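How high is the barrier of `C[Si](C)(C)O/[CH:4]=[CH:7]/[CH:3]=[CH2:5].FC[CH:1]=[O:9]>>C[Si](C)(C)O[C@@H:4]1[CH:7]=[CH:3][CH2:5][O:9][C@H:1]1CF`, and what does its transition state look like?

At first sight the forecaster reasoned that the silyloxy oxygen would push electron density into the conjugated chain, and it thought that the fluoromethyl group would make the aldehyde more electrophilic. It expected a normal, polarity-matched pairing of the two molecules.

Before we follow that thought any further, let us look at what is drawn. The step drawn here, read from left to right, is a hetero-Diels-Alder reaction of a diene with a heterodienophile. Partner A is `[CH2:5]=[CH:3]/[CH:7]=[CH:4]/O[Si](C)(C)C`, which bears C3, C4, C5 and C7, and partner B is `[O:9]=[CH:1]CF`, which bears C1 and O9. C4 carries the silyloxy group and C5 is the methylene end of the chain, while C1 is the aldehyde carbon, which bears the fluoromethyl group, and O9 is its oxygen. C4-C1 and C5-O9 are the two new bonds, so a ring of six atoms closes, with O9 as one of its members. C4-C7, C3-C5 and C1-O9 each drop to a single bond, and C7-C3 rises to a double bond.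

Now back to the forecaster. The forecaster reasoned that the silyloxy group would build the most nucleophilic character at C5. It thought that the natural partner for the electrophilic C1 would be that same carbon. The drawing joins C1 to C4 and O9 to C5. The forecaster judged this orientation to be the less natural one. It argued that the transition state could not profit from the best donor-acceptor overlap, and it concluded that the barrier should be clearly raised. Even so, the forecaster reasoned that C1 would remain the more electrophilic atom of the carbonyl group, so C4-C1 should lead while C5-O9 should lag. It expected both partial bonds to sit roughly midway between nonbonded and bonded, and it concluded that the transition state should be central.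

Now let us go through the calculation, one question at a time. Take the frontier orbitals of the two partners to begin with. The gap from the HOMO of partner A to the LUMO of partner B at B3LYP-D3(BJ)/def2-SVP, 4.4 eV, is smaller than the gap from the HOMO of partner B to the LUMO of partner A at B3LYP-D3(BJ)/def2-SVP, 7.0 eV.

Energies come next, and we need to agree on how to read them. Unless the sentence names something else, read every energy as free energy (low modes after Grimme, 1 atm) at ωB97X-D/def2-SVP on geometries from B3LYP-D3(BJ)/def2-SVP in the gas phase and every barrier as measured from the separated molecules. This step's numbers are for its exo transition state. For the two ends of the step, the calculation has a -11.1 kcal/mol reaction energy at ωB97X-D/def2-SVP//B3LYP-D3(BJ)/def2-SVP in the gas phase, in free energy (low modes after Grimme, 1 atm), between the separate, relaxed molecules of the two sides.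

The climb itself can be taken apart into its costs. The electronic distortion energy of partner A at B3LYP-D3(BJ)/def2-SVP in the gas phase, 27.9 kcal/mol, is larger than that of partner B, 15.6 kcal/mol. Set against those costs comes an electronic interaction energy of -24.1 kcal/mol between the two distorted partners at the transition state at B3LYP-D3(BJ)/def2-SVP in the gas phase. The 27.9 kcal/mol of electronic energy to distort partner A, the 15.6 kcal/mol of electronic energy to distort partner B and the electronic interaction energy of -24.1 kcal/mol between them add up to the barrier of 19.4 kcal/mol in electronic energy above the separated molecules at B3LYP-D3(BJ)/def2-SVP in the gas phase.

The number you asked for is a free energy. The calculation puts it at a barrier of 41.4 kcal/mol at ωB97X-D/def2-SVP//B3LYP-D3(BJ)/def2-SVP in the gas phase, in free energy (low modes after Grimme, 1 atm), above the separated molecules. The blind forecast of 31.0 kcal/mol for the barrier in free energy (low modes after Grimme, 1 atm) above the separated molecules at ωB97X-D/def2-SVP//B3LYP-D3(BJ)/def2-SVP in the gas phase came out 10.4 kcal/mol too low.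

Your second question was about the look of the transition state. Let us use the finished ring as a yardstick, which has C4-C1 measuring 1.54 Å at the product end of the path and C5-O9 measuring 1.41 Å. The saddle point itself has C4-C1 measuring 2.08 Å at the transition state. The forecast of 2.05 Å for C4-C1 came out 0.03 Å too short, which counts as a hit. The other new bond appears as C5-O9 measuring 1.97 Å. The forecast of 2.30 Å for C5-O9 came out 0.33 Å too long.

Lengths are one measure, and two terms need fixing before we use the others. By bond order is meant the Wiberg bond order in the IAO basis, by charge the IAO charge, at B3LYP-D3(BJ)/def2-SVP. The path runs in one stage, and along the path C4-C1 and C5-O9 change together. For the new bonds at the saddle point, the bond order of C4-C1 at the transition state, 0.44, and that of C5-O9, 0.40, are about the same. The bonds of the old framework show C4-C7 with a bond order of 1.33 at the transition state, C3-C5 with a bond order of 1.43 and C1-O9 with a bond order of 1.41. The link between the two old double bonds shows C7-C3 with a bond order of 1.45. Charge passes between the molecules as well: partner A has given up 0.23 e of charge at the transition state, and partner B has taken up 0.23 e of charge at the transition state.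

That leaves the question of how far the step has come. C4-C1 stands at 46% of its change in bond order at the transition state, and C5-O9 stands at 41% of its change in bond order. The two forming bonds have made 43% of their change in bond order on average, with a synchronicity of 0.95 at the transition state. The blind forecast that the transition state would be central holds: the transition state is central.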